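Which bonds change in the step `C/[CH:6]=[CH:2]\N.C[CH2:8][CH:5]=O>>C[C@@H:6]([C@@H:2](N)[CH:5]=O)[CH2:8]C`, and what sits at its reacting atoms?

The steps of one class all share one pattern of changing bonds between the same elements; in this step two carbon-carbon bonds form, a carbon-carbon bond breaks and a carbon-carbon double bond becomes a single bond; the members are steps that start from two molecules, taken from a public data set and computed anew. In the steps of one class the same bonds change and the same ones share an atom; the members have at most 10 non-hydrogen atoms.

In `C/[CH:6]=[CH:2]\N`, C2 bears an amino group and one hydrogen. C6, the other end of the double bond, bears a methyl group and one hydrogen, and as drawn the methyl and amino groups stand on the same side of that bond. In `C[CH2:8][CH:5]=O`, C5 is the carbon of the aldehyde group, bearing the oxygen and one hydrogen. C8 is the methylene carbon beside it, and it carries a methyl group. The bond C8-C5 breaks. The bond C8-C6 forms at one end of the double bond, C5-C2 forms at the other, and C2-C6 drops to a single bond. At the saddle point C2, C5, C6 and C8 form a ring of four atoms. In `C[CH2:8][C@@H:6](C)[C@@H:2](N)[CH:5]=O`, C6 now bears an ethyl group built on C8, along with its methyl group and one hydrogen, and C2 now bears the aldehyde group of C5, along with its amino group and one hydrogen. Both C2 and C6 are stereocentres in the drawing.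

B3LYP-D3(BJ)/def2-SVP, gas phase, for energies, geometries and harmonic frequencies alike; in this class two molecules meet at the saddle point, and both barriers count from the separated molecules. At absolute zero the vibrations still hold energy, the zero-point energy; its change up to the saddle point corrects the electronic barrier. This step's barrier is 63.8 kcal/mol in electronic energy and 65.1 kcal/mol with zero-point energy: a correction of +1.3 kcal/mol. 186 steps counted for the class: a median correction of +0.9 kcal/mol, four in five between +0.1 kcal/mol and +1.5 kcal/mol; this step's correction lies inside that range. On a further step of the class add 0.9 kcal/mol to the electronic barrier and keep a margin of 0.8 kcal/mol: that held in at least four of five counted steps. Here: 64.7 kcal/mol by the sum, 65.1 kcal/mol by the calculation: 0.4 kcal/mol apart, inside the margin.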